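Let us start with what is drawn. The dipole `C[C:1]#[N+:3][O-:2]` carries a methyl group on C1, with N3 and O2 beyond it in a row. In the enone `C[C:9]1=[CH:5]CCCC1=O`, C9 bears a methyl group and sits next to the ketone carbon, while C5 bears one hydrogen and a ring methylene. C1-C9 forms and O2-C5 forms, so a five-membered ring is fused onto the six-membered one, giving `C[C:1]1=[N:3][O:2][C@H:5]2CCCC(=O)[C@@:9]12C`. C9 ends up with four carbon neighbours.

The forecaster reasoned that both bonds close in one transition state. It reasoned that the natural pairing would put the dipole carbon on the carbon beta to the ketone, and that the path asked about does the opposite, but it was mistaken about the pairing: polarity matches that beta carbon with the dipole's nucleophilic end, the oxygen. The forecaster expected a penalty from what it took, on that premise, to be the poorer orbital match and from bonding at a carbon already carrying methyl and acyl groups. The barrier should therefore lie above that of a simple terminal alkene. For the reaction energy, the forecaster expected a strong gain from trading pi bonds for two sigma bonds, and it thought that the fused product and the lost conjugation would take some of that back.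

Now we need a convention: unless something else is named, an energy here is an electronic energy at ωB97M-V/def2-TZVP on geometries from B3LYP-D3(BJ)/def2-SVP in the gas phase, and a barrier is counted from the separated molecules. For the saddle point we write down a 10.6 kcal/mol barrier in electronic energy above the separated molecules at ωB97M-V/def2-TZVP//B3LYP-D3(BJ)/def2-SVP in the gas phase. The blind forecast of 19.0 kcal/mol for the barrier in electronic energy above the separated molecules at ωB97M-V/def2-TZVP//B3LYP-D3(BJ)/def2-SVP in the gas phase was 8.4 kcal/mol too high. On the product side, the blind forecast of -40.0 kcal/mol for the reaction energy in electronic energy between the separate, relaxed molecules of the two sides at ωB97M-V/def2-TZVP//B3LYP-D3(BJ)/def2-SVP in the gas phase was 4.2 kcal/mol too high.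

Next we change the kind of energy and keep everything else. With zero-point energy we have an 11.6 kcal/mol barrier in electronic energy with zero-point energy above the separated molecules at ωB97M-V/def2-TZVP//B3LYP-D3(BJ)/def2-SVP in the gas phase. As for the enthalpy, going from electronic energy to enthalpy at B3LYP-D3(BJ)/def2-SVP in the gas phase moves the barrier, counted from the separated molecules, by 0.3 kcal/mol, which counts as about the same. The harmonic free energy gives a 23.9 kcal/mol barrier in free energy (harmonic, 1 atm) above the separated molecules at ωB97M-V/def2-TZVP//B3LYP-D3(BJ)/def2-SVP in the gas phase. In the treatment of low modes after Grimme, each vibration's entropy lies between that of a harmonic oscillator and that of a free rotor, closer to the rotor the softer the vibration, while zero-point energy and enthalpy stay harmonic. With it we get a 24.2 kcal/mol barrier in free energy (low modes after Grimme, 1 atm) above the separated molecules at ωB97M-V/def2-TZVP//B3LYP-D3(BJ)/def2-SVP in the gas phase. Changing the standard state leaves us with a 22.3 kcal/mol barrier in free energy (low modes after Grimme, 1 M) above the separated molecules at ωB97M-V/def2-TZVP//B3LYP-D3(BJ)/def2-SVP in the gas phase.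

Finally the level of theory: keeping the structures of the saddle point and of the minima on both sides as B3LYP-D3(BJ)/def2-SVP gave them, the barrier in electronic energy above the separated molecules in the gas phase is 6.5 kcal/mol at B3LYP-D3(BJ)/def2-SVP, 9.6 kcal/mol at M06-2X/6-31G(d), 13.9 kcal/mol at M06-2X/def2-TZVP, 13.8 kcal/mol at ωB97X-D/def2-TZVP and 10.6 kcal/mol at ωB97M-V/def2-TZVP.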